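Question: for the rearrangement `C/[C:6](=[CH:3]\N)[CH2:9][CH:2]=O>>C[C:6]([CH:3](N)[CH:2]=O)=[CH2:9]`, which bonds change, and how high is the barrier at each level applied to it?

Answer. One bond has to be made and one broken. C2-C3 forms, and C9-C2 breaks. In the reactant `C/[C:6](=[CH:3]\N)[CH2:9][CH:2]=O` the aldehyde carbon C2 hangs on the methylene carbon C9, which is bonded to C6, and C6 carries a methyl group and a double bond to C3, the carbon that bears the amino group. In the product `[CH2:9]=[C:6](C)[CH:3](N)[CH:2]=O` the aldehyde carbon is attached to C3. The formyl group therefore moves from one end of the three-carbon unit C9, C6, C3 to the other end. The double bond moves the opposite way: C6-C3 drops to a single bond, and C9-C6 rises to a double bond, so C9 ends as a terminal methylene carbon. At the saddle point the reacting atoms C2, C3, C6 and C9 form a ring of four atoms.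

What does it cost to pass through this ring, and where does the product lie against the reactant? For what comes next, the level is B3LYP-D3(BJ)/def2-SVP in the gas phase and the energies are given in electronic energy, unless something else is named; a barrier is counted from the minimum at the reactant end of the path. At the level of the geometry, the climb to the saddle point comes out as a barrier of 63.9 kcal/mol in electronic energy above the minimum at the reactant end of the path at B3LYP-D3(BJ)/def2-SVP in the gas phase. Across the whole step the calculation finds a 6.9 kcal/mol reaction energy in electronic energy between the minima at the two ends of the path at B3LYP-D3(BJ)/def2-SVP in the gas phase.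

How much of that barrier is the dispersion term? Single points with the term left out yield a barrier of 65.0 kcal/mol in electronic energy above the minimum at the reactant end of the path at B3LYP/def2-SVP//B3LYP-D3(BJ)/def2-SVP in the gas phase. For the step as a whole they yield a 7.6 kcal/mol reaction energy in electronic energy between the minima at the two ends of the path at B3LYP/def2-SVP//B3LYP-D3(BJ)/def2-SVP in the gas phase. On the term itself, at B3LYP-D3(BJ)/def2-SVP, in electronic energy, the D3(BJ) dispersion term lowers the barrier, counted from the minimum at the reactant end of the path, by 1.1 kcal/mol.

What does the remaining level say? Single points there return a barrier of 63.8 kcal/mol in electronic energy above the minimum at the reactant end of the path at M06-2X/def2-TZVP//B3LYP-D3(BJ)/def2-SVP in the gas phase, and alongside it a 5.2 kcal/mol reaction energy in electronic energy between the minima at the two ends of the path at M06-2X/def2-TZVP//B3LYP-D3(BJ)/def2-SVP in the gas phase. As for the shift against the geometry's own level, in electronic energy in the gas phase, the change from B3LYP-D3(BJ)/def2-SVP to M06-2X/def2-TZVP//B3LYP-D3(BJ)/def2-SVP moves the barrier, counted from the minimum at the reactant end of the path, by 0.1 kcal/mol, which counts as about the same.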